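`FC(F)(F)[CH:3]=[CH2:10].Fc1cc(F)cc([C:1](=[O:4])[O:5][OH:2])c1`

What sits at the atoms that must react? C3 carries a trifluoromethyl group, and C10 is the methylene end of the double bond. In the other molecule, O2 bears H2 and is tied through O5 to the carbonyl carbon C1, which also holds O4 and a benzene ring with two fluorines. The reaction as drawn is `FC(F)(F)[CH:3]=[CH2:10].Fc1cc(F)cc([C:1](=[O:4])[O:5][OH:2])c1>>FC(F)(F)[C@H:3]1[CH2:10][O:2]1.Fc1cc(F)cc([C:1]([OH:4])=[O:5])c1`.

As drawn, from left to right, this step is an epoxidation of an alkene by a peracid (the Prilezhaev reaction).

Which bonds have to change? Three bonds form, C10-O2, C3-O2 and H2-O4, and two break, O2-H2 and O2-O5.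

What would the structures alone suggest for the energy? The forecaster reasoned that the trifluoromethyl group would draw electron density from the double bond and make the alkene a poor nucleophile. The forecaster thought the ring fluorines would make the peroxy oxygen more electrophilic, with a weaker effect. A barrier noticeably above that of electron-rich alkenes was expected. For the overall energy, the forecaster argued from bond accounting. A weak oxygen-oxygen bond and a carbon-carbon pi bond would be traded for two strong carbon-oxygen bonds and a carboxylic acid. The three-membered ring should give back part of that gain, but the step should stay strongly downhill.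

Before any number can be weighed, its terms must be fixed: the setting, unless another is named: electronic energy, ωB97M-V/def2-TZVP//B3LYP-D3(BJ)/def2-SVP, the gas phase, with a barrier measured from the separated molecules. The calculation arrives at a 28.1 kcal/mol barrier above the separated molecules, in electronic energy at ωB97M-V/def2-TZVP//B3LYP-D3(BJ)/def2-SVP in the gas phase. The blind forecast of 20.0 kcal/mol for the barrier in electronic energy above the separated molecules at ωB97M-V/def2-TZVP//B3LYP-D3(BJ)/def2-SVP in the gas phase proved 8.1 kcal/mol too low.

Is that figure the only honest answer? Zero-point energy brings a 27.5 kcal/mol barrier above the separated molecules, in electronic energy with zero-point energy at ωB97M-V/def2-TZVP//B3LYP-D3(BJ)/def2-SVP in the gas phase. Enthalpy brings a 27.5 kcal/mol barrier above the separated molecules, in enthalpy at ωB97M-V/def2-TZVP//B3LYP-D3(BJ)/def2-SVP in the gas phase. Free energy, the next kind to test, brings a 38.8 kcal/mol barrier above the separated molecules, in free energy (harmonic, 1 atm) at ωB97M-V/def2-TZVP//B3LYP-D3(BJ)/def2-SVP in the gas phase. A separate treatment of the low modes brings a 40.8 kcal/mol barrier above the separated molecules, in free energy (low modes after Grimme, 1 atm) at ωB97M-V/def2-TZVP//B3LYP-D3(BJ)/def2-SVP in the gas phase.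

The standard state of a free energy for dissolved molecules is a fixed molar concentration of each species, where a gas is referred to a fixed pressure. On that scale the saddle point stands at a 38.9 kcal/mol barrier above the separated molecules, in free energy (low modes after Grimme, 1 M) at ωB97M-V/def2-TZVP//B3LYP-D3(BJ)/def2-SVP in the gas phase.

Must the count begin at the separated molecules? The two partners also form a complex, and from that minimum the calculation reaches a 32.0 kcal/mol barrier above the complex of the two partners, in electronic energy at ωB97M-V/def2-TZVP//B3LYP-D3(BJ)/def2-SVP in the gas phase. The free energy from the same zero comes to a 32.5 kcal/mol barrier above the complex of the two partners, in free energy (low modes after Grimme, 1 M) at ωB97M-V/def2-TZVP//B3LYP-D3(BJ)/def2-SVP in the gas phase.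

Where does the step lead? The step shows a reaction energy that comes to -49.3 kcal/mol between the separate, relaxed molecules of the two sides, in electronic energy at ωB97M-V/def2-TZVP//B3LYP-D3(BJ)/def2-SVP in the gas phase. The blind forecast of -55.0 kcal/mol for the reaction energy in electronic energy between the separate, relaxed molecules of the two sides at ωB97M-V/def2-TZVP//B3LYP-D3(BJ)/def2-SVP in the gas phase proved 5.7 kcal/mol too low. The path shows a reaction energy that comes to -56.0 kcal/mol between the minima at the two ends of the path, in electronic energy at ωB97M-V/def2-TZVP//B3LYP-D3(BJ)/def2-SVP in the gas phase. The same path shows a reaction energy that comes to -56.6 kcal/mol between the minima at the two ends of the path, in electronic energy at B3LYP-D3(BJ)/def2-SVP in the gas phase.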